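`C[Si](C)(C)O/[CH:4]=[CH:5]/[O:9][CH2:7]/[CH:6]=[CH:3]/C`

A trimethylsilyloxy group sits on C4, and a methyl group sits on C3. C4 is double-bonded to C5, and C5 carries the ether oxygen O9. On its other side O9 is joined to the methylene carbon C7, C7 is joined to C6, and C6 is double-bonded to C3. The step as drawn is `C[Si](C)(C)O/[CH:4]=[CH:5]/[O:9][CH2:7]/[CH:6]=[CH:3]/C>>C[Si](C)(C)O[C@H:4]([C@@H:3](C)[CH:6]=[CH2:7])[CH:5]=[O:9]`. The step drawn here, read from left to right, is a Claisen-type [3,3]-sigmatropic rearrangement of an allyl vinyl or allyl aryl ether, sulfide or amine. In the drawing, the new bond C4-C3 forms and O9-C7 breaks, while C5-O9 rises to a double bond, C7-C6 rises to a double bond, C4-C5 drops to a single bond and C6-C3 drops to a single bond.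

The forecaster reasoned that the silyloxy group on C4 would donate electron density to that carbon and stabilize a partly polarized transition state. The forecaster also reasoned that the methyl group on C3 would stabilize partial positive character at that end of the allyl fragment. The barrier was expected to lie somewhat below that of the unsubstituted parent. The forecaster judged the forming bond to be the electronically favoured event, so C4-C3 was expected to change before O9-C7. It mistakenly assumed that the breaking bond would lag in transition states of this kind, whereas in Claisen rearrangements that bond usually leads. The step was expected to be strongly exothermic, and that should place the transition state early. A single transition state with no intermediate would mean a path in one stage.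

Here the level is B3LYP-D3(BJ)/def2-SVP in the gas phase, energies are told in electronic energy and a barrier is measured from the minimum at the reactant end of the path, save where something else is named. Charges are IAO charges and bond orders are Wiberg bond orders in the IAO basis. Where does the transition state lie? The transition state lies at 41% of the stretch of the path in which the bonds change. In the calculation, C4-C3 and O9-C7 are the bonds to follow: the point at 41% of the stretch of the path in which the bonds change has an electronic energy at B3LYP-D3(BJ)/def2-SVP in the gas phase of 20.6 kcal/mol above the minimum at the reactant end of the path, with 2.41 Å for C4-C3 (bond order 0.26), 2.01 Å for O9-C7 (0.37). How high is the climb? The calculation gives a barrier of 27.9 kcal/mol above the minimum at the reactant end of the path, in electronic energy at ωB97M-V/def2-TZVP//B3LYP-D3(BJ)/def2-SVP in the gas phase. The path's own figure is a barrier of 20.6 kcal/mol above the minimum at the reactant end of the path, in electronic energy at B3LYP-D3(BJ)/def2-SVP in the gas phase. The blind forecast of 27.0 kcal/mol for the barrier in electronic energy above the minimum at the reactant end of the path at B3LYP-D3(BJ)/def2-SVP in the gas phase came out 6.4 kcal/mol too high.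

How do the two bonds stand against each other at the saddle point? At the transition state, O9-C7 is further along than C4-C3. And what kind of transition state is this? The blind forecast that the transition state would be early does not hold: judged by how far the bond changes have come at the transition state, 44% on average (under 40% early, over 60% late), the transition state is central; the per cent of the stretch says where it lies on the way, which is another measure. In which sequence do C4-C3 and O9-C7 change? The blind forecast that C4-C3 would change before O9-C7 along the path does not hold: along the path O9-C7 changes before C4-C3. O9-C7 has made half of its change by 35% of the stretch of the path in which the bonds change, and C4-C3 has made half of its change by 60% of that stretch. How many stages does the path have? The blind forecast that the path would run in one stage holds: along the path the bonds change in one stage.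

For C4-C3 and O9-C7 once more, the point at 99% of the stretch of the path in which the bonds change has an electronic energy at B3LYP-D3(BJ)/def2-SVP in the gas phase of 3.4 kcal/mol below the minimum at the reactant end of the path, with 1.67 Å for C4-C3 (bond order 0.87), 2.53 Å for O9-C7 (0.03). From the point at 99% of that stretch the energy has 10.2 kcal/mol yet to fall to the minimum at the product end of the path. The step has a reaction energy that comes to -13.6 kcal/mol between the minima at the two ends of the path, in electronic energy at B3LYP-D3(BJ)/def2-SVP in the gas phase.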